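Look at what sits around the reacting atoms in `F[C:2](=[CH2:7])[CH:1]=[O:5].C/[CH:3]=[CH:4]\c1cc(F)cc(F)c1>>C[C@H:3]1[O:5][CH:1]=[C:2](F)[CH2:7][C@H:4]1c1cc(F)cc(F)c1`. On one side, a fluorine stands on C2, between the aldehyde carbon C1 and the methylene end C7. On the other side, C3 carries a methyl group and C4 carries an aryl ring with two fluorines, and these two groups stand cis across their double bond.

As drawn, from left to right, this step is a hetero-Diels-Alder reaction of a heterodiene with an alkene.

Which bonds change? Two bonds form, C7-C4 and O5-C3, and a ring of six atoms closes in the product. As drawn, C2-C1 rises to a double bond. C1-O5 drops to a single bond, C7-C2 drops to a single bond, and C4-C3 drops to a single bond. At the saddle point the reacting atoms form a ring of six atoms, and the arrangement is exo.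

What should you make of the barrier from the structures alone? The forecaster reasoned that the fluorine on C2 would draw electron density from the heterodiene and help the addition. It also reasoned that the cis methyl and aryl groups would hinder the approach.

And where should the step end? The forecaster expected that trading a carbonyl pi bond and an alkene pi bond for two sigma bonds would release energy. It reasoned that the lost styrene conjugation and the enol ether left in the product would reduce that gain. It thought the two cis substituents on the new ring would cost energy as well.

Now for the numbers. The setting, unless another is named: electronic energy, ωB97M-V/def2-TZVP//B3LYP-D3(BJ)/def2-SVP, the gas phase, with a barrier measured from the separated molecules.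

How high is the barrier, then? The calculation arrives at a barrier that comes to 25.9 kcal/mol above the separated molecules, in electronic energy at ωB97M-V/def2-TZVP//B3LYP-D3(BJ)/def2-SVP in the gas phase. The blind forecast of 26.5 kcal/mol for the barrier in electronic energy above the separated molecules at ωB97M-V/def2-TZVP//B3LYP-D3(BJ)/def2-SVP in the gas phase came out 0.6 kcal/mol too high, which counts as a hit.

What happens when you change the method? Level after level on the same structures (the saddle point and the minima on both sides, from B3LYP-D3(BJ)/def2-SVP), the barrier in electronic energy above the separated molecules in the gas phase reads 19.1 kcal/mol at B3LYP-D3(BJ)/def2-SVP, 25.7 kcal/mol at M06-2X/def2-TZVP, 17.4 kcal/mol at PBE0-D3(BJ)/def2-SVP, 26.9 kcal/mol at ωB97X-D/def2-TZVP and 25.9 kcal/mol at ωB97M-V/def2-TZVP. You can also take each move on its own, starting from the level of the geometry. First, from B3LYP-D3(BJ)/def2-SVP to M06-2X/def2-TZVP//B3LYP-D3(BJ)/def2-SVP the barrier, counted from the separated molecules, rises by 6.6 kcal/mol; both barriers are in electronic energy in the gas phase. Next, from B3LYP-D3(BJ)/def2-SVP to ωB97X-D/def2-TZVP//B3LYP-D3(BJ)/def2-SVP the barrier, counted from the separated molecules, rises by 7.8 kcal/mol; both barriers are in electronic energy in the gas phase. Finally, from B3LYP-D3(BJ)/def2-SVP to PBE0-D3(BJ)/def2-SVP//B3LYP-D3(BJ)/def2-SVP the barrier, counted from the separated molecules, falls by 1.7 kcal/mol; both barriers are in electronic energy in the gas phase.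

Where does the step lead? The path shows a reaction energy that comes to -20.2 kcal/mol between the minima at the two ends of the path, in electronic energy at B3LYP-D3(BJ)/def2-SVP in the gas phase. The same path carries a reaction energy that comes to -23.9 kcal/mol between the minima at the two ends of the path, in electronic energy at ωB97M-V/def2-TZVP//B3LYP-D3(BJ)/def2-SVP in the gas phase. The step also has a reaction energy that comes to -31.1 kcal/mol between the separate, relaxed molecules of the two sides, in electronic energy at ωB97M-V/def2-TZVP//B3LYP-D3(BJ)/def2-SVP in the gas phase. The blind forecast of -19.0 kcal/mol for the reaction energy in electronic energy between the separate, relaxed molecules of the two sides at ωB97M-V/def2-TZVP//B3LYP-D3(BJ)/def2-SVP in the gas phase came out 12.1 kcal/mol too high.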